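The reaction as drawn is `C1CC1[N+:9](=[CH2:6])[O-:5].FC(F)(F)[C:1]1=[CH:8]CCC1>>FC(F)(F)[C@@:1]12CCC[C@@H:8]1[O:5][N:9](C1CC1)[CH2:6]2`. C1 of the alkene carries the trifluoromethyl group, while C8, its partner in the double bond, carries one hydrogen. Both carbons belong to a five-membered ring. On the other partner, C6 is a methylene end bonded to N9, and N9 bears O5 and a cyclopropyl group. C6-C1 and O5-C8 are the two new bonds, and C6-N9 and C1-C8 each drop to a single bond.

The step drawn here, read from left to right, is a 1,3-dipolar cycloaddition of a nitrone to an alkene. The ring that holds the reacting double bond sits under the dipole's middle atom, and the group on that ring's reacting carbon points away from that atom.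

From the structures, one would expect the trifluoromethyl group to make the alkene electron-poor. The forecaster reasoned that this group would lower the alkene's empty orbital and sharpen its interaction with the filled nitrone orbital. It also expected the new quaternary centre at C1 to raise the barrier somewhat. Two strong sigma bonds should replace a pi bond and the dipole, and the forecaster expected the new fused ring and the quaternary centre to temper the energy released.

Throughout, energies are given in electronic energy at ωB97M-V/def2-TZVP//B3LYP-D3(BJ)/def2-SVP in the gas phase and a barrier is counted from the separated molecules, unless something else is named. In the calculation the step has to pass a 12.8 kcal/mol barrier at ωB97M-V/def2-TZVP//B3LYP-D3(BJ)/def2-SVP in the gas phase, in electronic energy, above the separated molecules. The blind forecast of 15.0 kcal/mol for the barrier in electronic energy above the separated molecules at ωB97M-V/def2-TZVP//B3LYP-D3(BJ)/def2-SVP in the gas phase was 2.2 kcal/mol too high.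

Next comes the level of theory, with the geometries left as they are. One set of structures, the saddle point and the minima on both sides as optimised at B3LYP-D3(BJ)/def2-SVP, gives a barrier in electronic energy above the separated molecules in the gas phase of 7.0 kcal/mol at B3LYP-D3(BJ)/def2-SVP, 16.9 kcal/mol at B3LYP/6-31G(d), 8.3 kcal/mol at M06-2X/6-31G(d) and 12.8 kcal/mol at ωB97M-V/def2-TZVP. Two shifts against the geometry's own level complete the comparison. With B3LYP-D3(BJ)/def2-SVP as the reference, B3LYP/6-31G(d)//B3LYP-D3(BJ)/def2-SVP gives a barrier, counted from the separated molecules, that is 9.9 kcal/mol higher, in electronic energy in the gas phase. Likewise, with B3LYP-D3(BJ)/def2-SVP as the reference, M06-2X/6-31G(d)//B3LYP-D3(BJ)/def2-SVP gives a barrier, counted from the separated molecules, that is 1.3 kcal/mol higher, in electronic energy in the gas phase.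

Past the saddle point, the path ends at the product `FC(F)(F)[C@@]12CCC[C@@H]1ON(C1CC1)C2`. The calculation gives a reaction energy of -28.6 kcal/mol at ωB97M-V/def2-TZVP//B3LYP-D3(BJ)/def2-SVP in the gas phase, in electronic energy, between the minima at the two ends of the path. The geometry level yields a reaction energy of -23.0 kcal/mol at B3LYP-D3(BJ)/def2-SVP in the gas phase, in electronic energy, between the minima at the two ends of the path. The step shows a reaction energy of -39.6 kcal/mol at ωB97M-V/def2-TZVP//B3LYP-D3(BJ)/def2-SVP in the gas phase, in electronic energy, between the separate, relaxed molecules of the two sides. The blind forecast of -30.0 kcal/mol for the reaction energy in electronic energy between the separate, relaxed molecules of the two sides at ωB97M-V/def2-TZVP//B3LYP-D3(BJ)/def2-SVP in the gas phase was 9.6 kcal/mol too high.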